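Take the bonds that have to be made and broken in this step: `C[C:7](=[O:3])[C-:6](C)[N+:8]#[C:9]c1ccccc1Cl>>C[c:7]1[o:3][c:9](-c2ccccc2Cl)[n:8][c:6]1C`. One bond forms, C9-O3, and none breaks as drawn. Now walk along the chain in the reactant: O3 is bonded to C7, C7 to C6, C6 to N8, and N8 to C9. What does the new bond do to that chain? It closes a five-membered ring of C7, O3, C9, N8 and C6. The bonds around that ring are redrawn as well: C7-O3 drops to a single bond, C6-C7 rises to a double bond, and C9-N8 is drawn triple on the left and double on the right. The formal minus charge on C6 and the formal plus charge on N8 are gone from the drawn product. The two methyl groups and the chlorophenyl group stay where they are.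

The step drawn here, read from left to right, is a ring closure of a C-acyl nitrile ylide to an oxazole.

Where was the geometry found? The saddle point and the minima on both sides were optimised at B3LYP-D3(BJ)/def2-SVP, and every other level you meet here is a single point on those geometries. So two questions lie open. How high is the barrier to this ring closure at each level? And how far does the number differ from level to level?

For the convention, note that here the level is B3LYP-D3(BJ)/def2-SVP in the gas phase, energies are told in electronic energy and a barrier is measured from the reactant at its lowest located minimum, save where something else is named. The geometry's own level gives you a 2.1 kcal/mol barrier at B3LYP-D3(BJ)/def2-SVP in the gas phase, in electronic energy, above the reactant at its lowest located minimum. Keep the functional and take another basis set, and you read a 2.3 kcal/mol barrier at B3LYP-D3(BJ)/def2-TZVP//B3LYP-D3(BJ)/def2-SVP in the gas phase, in electronic energy, above the reactant at its lowest located minimum. Now keep the basis set and take another functional: the closure costs a 2.0 kcal/mol barrier at PBE0-D3(BJ)/def2-SVP//B3LYP-D3(BJ)/def2-SVP in the gas phase, in electronic energy, above the reactant at its lowest located minimum. Take another functional and another basis set, and the step has a 2.6 kcal/mol barrier at M06-2X/6-311+G(d,p)//B3LYP-D3(BJ)/def2-SVP in the gas phase, in electronic energy, above the reactant at its lowest located minimum.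

And the energy of the whole step? The geometry's own level arrives at a reaction energy of -40.0 kcal/mol at B3LYP-D3(BJ)/def2-SVP in the gas phase, in electronic energy, between the reactant and the product, each at its lowest located minimum. Next in the same order stands a reaction energy of -37.8 kcal/mol at B3LYP-D3(BJ)/def2-TZVP//B3LYP-D3(BJ)/def2-SVP in the gas phase, in electronic energy, between the reactant and the product, each at its lowest located minimum. Then comes a reaction energy of -46.3 kcal/mol at PBE0-D3(BJ)/def2-SVP//B3LYP-D3(BJ)/def2-SVP in the gas phase, in electronic energy, between the reactant and the product, each at its lowest located minimum. The last of the four is a reaction energy of -46.5 kcal/mol at M06-2X/6-311+G(d,p)//B3LYP-D3(BJ)/def2-SVP in the gas phase, in electronic energy, between the reactant and the product, each at its lowest located minimum.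

Now you can set each barrier beside the one at the geometry's own level, in the same order as before. Set against B3LYP-D3(BJ)/def2-SVP, B3LYP-D3(BJ)/def2-TZVP//B3LYP-D3(BJ)/def2-SVP moves the barrier, counted from the reactant at its lowest located minimum, by 0.2 kcal/mol: the two values count as about the same; both barriers are in electronic energy in the gas phase. Next, set against B3LYP-D3(BJ)/def2-SVP, PBE0-D3(BJ)/def2-SVP//B3LYP-D3(BJ)/def2-SVP moves the barrier, counted from the reactant at its lowest located minimum, by 0.1 kcal/mol: the two values count as about the same; both barriers are in electronic energy in the gas phase. Last, set against B3LYP-D3(BJ)/def2-SVP, M06-2X/6-311+G(d,p)//B3LYP-D3(BJ)/def2-SVP moves the barrier, counted from the reactant at its lowest located minimum, by 0.5 kcal/mol: the two values count as about the same; both barriers are in electronic energy in the gas phase.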